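`c1cncc([C:3](/[CH:1]=[CH:8]\[CH:4]=[CH2:7])=[CH2:6])c1>>c1cncc([C:3]2=[CH:1][CH:8]=[CH:4][CH2:7][CH2:6]2)c1`

`OC[C:3](/[CH:1]=[CH:8]\[CH:4]=[CH2:7])=[CH2:6]>>OC[C:3]1=[CH:1][CH:8]=[CH:4][CH2:7][CH2:6]1`

One class holds both reactions shown: taken from left to right as drawn, either one is a 6 pi electrocyclic ring closure.

Same in both: a six-carbon backbone running C6, C3, C1, C8, C4, C7, with a methylene end at C6 and another at C7, so one list of bond changes covers the two members. Each left-hand side is an open-chain triene, with double bonds at C3-C6, C8-C1 and C7-C4. Each right-hand side is a six-membered carbon ring with two ring double bonds. The new bond is C7-C6, which forms between the two methylene ends and closes the ring. As drawn, no bond between two atoms is gone outright. C3-C6, C8-C1 and C7-C4 each drop to a single bond, while C1-C3 and C4-C8 each rise to a double bond.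

The changed group stands on C3. In the 3-pyridyl member it is a pyridine ring, joined through the ring carbon meta to the nitrogen. In the hydroxymethyl member it is a methylene carrying a hydroxyl. Either way, the group sits directly on an atom whose bonds change. On the left-hand side, that atom is the inner carbon of the C3-C6 double bond, next to C1. On the right-hand side, it is a ring carbon of the C1-C3 double bond, next to C6.

Both reaction energies are defined alike: the difference between the reactant and the product, each at its lowest located minimum, with the left-hand side subtracted; what is compared throughout is the electronic reaction energy at B3LYP-D3(BJ)/def2-SVP; reactants and products keep their gas-phase structures, and the solvent model is applied to these in a single-point calculation; which member has the lower, that is the more negative, reaction energy is said only for differences above 1.0 kcal/mol. Taken in the gas phase, the reaction energy is -21.6 kcal/mol in the 3-pyridyl member's case and -20.1 kcal/mol in the hydroxymethyl member's; the two differ by 1.5 kcal/mol, with the 3-pyridyl member the lower. The reaction energies in a conductor-like polarizable continuum model of toluene are -21.5 kcal/mol (the 3-pyridyl member) and -20.0 kcal/mol (the hydroxymethyl member): the 3-pyridyl member is lower in reaction energy by 1.5 kcal/mol. The difference, the hydroxymethyl member's reaction energy less the 3-pyridyl member's, is what a formal exchange would cost or give: the hydroxymethyl member's reaction forwards together with the 3-pyridyl member's backwards. As the medium changes, the 3-pyridyl member's reaction energy shifts by +0.1 kcal/mol, the hydroxymethyl member's by +0.1 kcal/mol: the difference stays at +1.5 kcal/mol, the same to the tenth. For 108 pairs from 88 reactions of the class, this change of medium shifts a reaction energy by 0.2 kcal/mol and the difference within a pair by 0.1 kcal/mol, median sizes; in eight pairs out of ten the difference changes by at most 0.3 kcal/mol; 81 pairs can be ranked in the gas phase, and in the conductor-like model of toluene the ranking is unchanged in 77, reversed in none and lost, as too close, in 4; this pair is part of that count. On a further pair from this class, the difference in the conductor-like model of toluene can be put equal to the one in the gas phase, a rule that is off by 0.3 kcal/mol or less eight times out of ten; in 77 of the 81 ranked pairs the lower member stays the same; the 0.1 kcal/mol of a difference compares with 0.2 kcal/mol for a reaction energy on its own: at least double; agreement between the two settings is counted; the accuracy of the continuum model is a separate matter. In this pair the difference is the same to the tenth at both settings, within the rule's 0.3 kcal/mol; and the 3-pyridyl member keeps the lower reaction energy from the gas phase to the conductor-like model of toluene.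

How often such an estimate holds was counted on some computed cases of the class; for further cases it may hold less often.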